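`CC[C:3](/[CH:9]=[N:6]/c1ccccc1Cl)=[N+:1]=[N-:8]`

N6-N8 is the one bond to be made in `CC[C:3](/[CH:9]=[N:6]/c1ccccc1Cl)=[N+:1]=[N-:8]>>CC[c:3]1[cH:9][n:6](-c2ccccc2Cl)[n:8][n:1]1`, and the links of the reactant's chain all remain, with changes of order. The step drawn here, read from left to right, is a ring closure of an alpha-diazoimine to a 1,2,3-triazole. The reactant holds a chain of five heavy atoms: N8, N1, C3, C9 and N6. At one end stands the diazo group, drawn with a formal positive charge on N1 and a formal negative charge on the terminal N8, and with N1 doubly bonded to C3. C3 carries the ethyl group and is singly bonded to C9. C9 carries one hydrogen and is doubly bonded to the imine nitrogen N6. At the other end of the chain, N6 bears a phenyl ring with a chlorine ortho to the point of attachment. Closure joins the two ends of the chain, N6 and N8. N6-C9 and N1-C3 drop to single bonds, and C9-C3 rises to a double bond. The new five-membered ring holds C3, C9, N6, N8 and N1. In it, N6 bears three bonds, to C9, to N8 and to the chlorophenyl ring; N8 now has two nitrogen neighbours, N1 and N6; and the two formal charges are gone. The two barriers are taken from the minimum at the reactant end of the path; one level serves throughout, B3LYP-D3(BJ)/def2-SVP, for geometries and harmonic frequencies too; free energies are for an ideal gas at 1 atm, 298.15 K; in this class one molecule passes through the saddle point. To the electronic barrier are added the changes in zero-point energy and thermal enthalpy and the entropy term, which is minus the temperature times the change in entropy. On this step a correction of +0.5 kcal/mol links the electronic barrier, 6.4 kcal/mol, to the barrier in free energy, 6.9 kcal/mol. A lone molecule gives up neither its translation nor much of its rotation on the way up, so the entropy term stays small: +1.4 kcal/mol. The median of the corrections over 39 counted steps of this class is +0.8 kcal/mol; between +0.2 kcal/mol and +1.1 kcal/mol lie four of five; the step told here lies inside that range. Once 0.8 kcal/mol was added, the electronic barrier came within the margin, 0.6 kcal/mol, of the barrier in free energy in at least four of five counted steps; estimate a further step likewise. Applied here the rule yields 7.2 kcal/mol, the calculation 6.9 kcal/mol; that leaves 0.3 kcal/mol, which is inside the margin.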